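Student: What happens, bond by bond, when this hydroxamic acid throws out carbon monoxide in one step?

Start with what the drawing shows. The reactant is `CC(C)=CC(=O)NO`, with labels `CC(C)=[CH:5][C:9](=[O:2])[NH:8]O`. C9 is the carbonyl carbon. It carries the oxygen O2, and it sits between the alkene carbon C5 and the nitrogen N8. C5 is one end of a double bond whose other end bears two methyl groups. N8 carries one hydrogen and a hydroxyl group. The products are `[C-:9]#[O+:2]` and `CC(C)=[CH:5][NH:8]O`. To get there, N8-C5 forms, C9-C5 breaks and N8-C9 breaks, so C9 leaves with O2 and the two neighbours it used to separate are joined directly. At the transition state C5, N8 and C9 make up a three-membered ring, and O2 hangs outside it on C9.

A forecaster who saw only these structures pictured C5 migrating from C9 to N8 through a bridged arrangement. The forecaster reasoned that the alkene on C5 could support the migrating carbon and that the lone pairs around N8 would help as well. It reasoned that the carbonyl carbon would have to pass through a carbene-like state, so the barrier was expected to be costly though eased by those two helpers. The forecaster expected C9-C5 to stretch first as the bridge begins, with N8-C5 expected to trail slightly. It thought that N8-C9 would let go mainly past the saddle point. The forecaster concluded that the transition state would be central, and that the path would run in two stages, a migration and then a release of carbon monoxide.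

Now we walk the path. Two conventions come first: what follows is electronic energy at B3LYP-D3(BJ)/def2-SVP in the gas phase wherever nothing else is named, with each barrier counted from the minimum at the reactant end of the path. Also, by bond order is meant the Wiberg bond order in the IAO basis, by charge the IAO charge.

Look at the three edges of the coming triangle at a point near the reactant end. In the calculation, 24% into the stretch of the path in which the bonds change, the electronic energy at B3LYP-D3(BJ)/def2-SVP in the gas phase stands at 37.3 kcal/mol above the minimum at the reactant end of the path; N8-C5 is 2.21 Å long (bond order 0.02), C9-C5 is 1.50 Å long (0.97), N8-C9 is 1.36 Å long (1.18).

The next thing to watch is the top of the profile, with the same three distances and bond orders. There, 54% into that stretch the energy stands at 91.8 kcal/mol; N8-C5 is 1.70 Å long (bond order 0.60), C9-C5 is 1.69 Å long (0.65), N8-C9 is 1.51 Å long (0.89).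

That point is the saddle, and the climb to it is a barrier in electronic energy above the minimum at the reactant end of the path at B3LYP-D3(BJ)/def2-SVP in the gas phase that comes to 91.8 kcal/mol. A single-point energy on the same geometries yields a barrier in electronic energy above the minimum at the reactant end of the path at ωB97M-V/def2-TZVP//B3LYP-D3(BJ)/def2-SVP in the gas phase that comes to 94.6 kcal/mol.

On the height, then, the blind forecast of 60.0 kcal/mol for the barrier in electronic energy above the minimum at the reactant end of the path at B3LYP-D3(BJ)/def2-SVP in the gas phase lies 31.8 kcal/mol under the calculated value.

Where does the saddle stand with respect to the bond changes? The blind forecast that the transition state would be central does not hold: judged by how far the bond changes have come, the transition state is early.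

How many stages does the path have? As computed, the forecast that the path would run in two stages does not hold: the path has a single stage.

That leaves the sequence of the migrating carbon's two bonds. The forecast that C9-C5 would change before N8-C5 along the path has the numbers leaning against it: the bond orders at the saddle put N8-C5 ahead, though the lead is not wide enough on every measure for a firm call.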